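Notes to self, going through the reactant `C1COC([N+:9]([CH-:5][CH:1]=[CH2:7])=[CH2:4])O1` group by group. N9 carries a dioxolanyl group, joined through the ring carbon that stands between the two oxygens, and this group is the one thing on the reacting atoms other than hydrogen. C4 and C5 are the neighbours of N9, which puts the dioxolanyl group next to both of them. C4 is a bare methylene end, double-bonded to N9. C5 has one hydrogen and the formal negative charge, while N9 has the formal positive charge. C1 also has one hydrogen and is double-bonded to C7, a second methylene end; C1 and C7 make up the vinyl group on C5.

The whole step as drawn: `C1COC([N+:9]([CH-:5][CH:1]=[CH2:7])=[CH2:4])O1>>C1COC([N:9]2[CH:5]=[CH:1][CH2:7][CH2:4]2)O1`.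

As drawn, from left to right, this step is a 1,5-electrocyclisation of a C-vinyl azomethine ylide.

Now the account of the step. Read the labelled atoms in sequence: C4, N9, C5, C1, C7. That is a chain of five atoms with a methylene group at each end. C4 and C7 are those two ends, and C4-C7 is the new bond. It is the one bond that forms, and none breaks. The rest is a shift of double bonds along the chain: N9-C4 drops to a single bond, C1-C7 drops to a single bond, and C5-C1 rises to a double bond. N9 stays attached to C5 and to the dioxolanyl group.

The formal charges are gone on the product side, where N9 has three single bonds and C5 is a neutral alkene carbon. The product `[CH:1]1=[CH:5][N:9](C2OCCO2)[CH2:4][CH2:7]1` contains a new five-membered ring holding one nitrogen and one carbon-carbon double bond. The ring count goes from one to two. In the new ring, C4 and C7 are neighbouring methylene groups, and C1 and C5 are the two alkene carbons, each with its hydrogen. C5 is the alkene carbon bonded to N9. The dioxolanyl group stays on N9 as drawn, and none of its own bonds is among those that change.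

A bond's progress is the share made of its change in Wiberg bond order from end to end of the path; the energies, electronic, in the gas phase, at B3LYP-D3(BJ)/def2-SVP, count from the minimum at the reactant end of the path.

The barrier comes to 10.3 kcal/mol, the reaction energy to -40.4 kcal/mol.

The saddle point has C4-C7 at 2.48 Å (bond order 0.44).

The 95 steps of its class, computed alike, have a median of 31% for how far the forming bond has come at the saddle point, and eight of ten lie between 30% and 33%; here it is 31%: this step lies at that median.

These steps split at their median reaction energy, -40.9 kcal/mol: the more downhill half has its saddle points at a median of 31%, the other half at 32%: within a point of each other: in this class the two halves do not part; this step is of the less downhill half.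

Beside two other classes computed alike, from the most downhill on, each with its median reaction energy and the median of how far the bonds have come at its saddle points: this step's class, 95 steps: -40.9 kcal/mol, 31%; a Diels-Alder reaction of a 2-pyrone with an alkyne, 157 steps: -31.9 kcal/mol, 33%; a [1,5]-sigmatropic hydrogen shift, 624 steps: -1.7 kcal/mol, 49%.

Eight of ten or more of the steps of this step's class keep within 2 points of its median; allow for as much on a next step of the class.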